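I start with what is drawn. `O[O-:3]` is an anion: O3 carries the negative charge and sits next to a second oxygen, which holds the hydrogen. `C[CH:6](C)[Cl:7]` has C6 at its centre, with two methyl groups, one hydrogen and Cl7 on it. O3-C6 forms. C6-Cl7 breaks. The products are `C[CH:6](C)[O:3]O` and `[Cl-:7]`. The charge ends on Cl7.

Now the height of the climb, read from the structures alone. The forecaster reasoned that the lone pairs on the neighbouring oxygen would make the anion a strong nucleophile for its basicity. It reasoned that the two methyl groups would raise the barrier against a primary halide. It thought that a polar medium would stabilise the compact anion more than the spread-out transition state. For the reaction energy, the forecaster argued that the new carbon-oxygen bond should be stronger than the carbon-chlorine bond it replaces. It reasoned that the charge would sit better on the larger chloride. Against that, the forecaster thought that the adjacent oxygen-oxygen link would weaken the new bond somewhat. It expected the step to release energy.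

I need a convention now: what follows is electronic energy at ωB97M-V/def2-TZVP on geometries from B3LYP-D3(BJ)/ma-def2-SVP (with p functions on hydrogen) in a conductor-like polarizable continuum model of acetonitrile wherever nothing else is named, with each barrier counted from the separated molecules; the geometries were optimised in that medium too. For this saddle point the calculation finds a 9.3 kcal/mol barrier in electronic energy above the separated molecules at ωB97M-V/def2-TZVP//B3LYP-D3(BJ)/ma-def2-SVP (with p functions on hydrogen) in a conductor-like polarizable continuum model of acetonitrile. The blind forecast of 22.0 kcal/mol for the barrier in electronic energy above the separated molecules at ωB97M-V/def2-TZVP//B3LYP-D3(BJ)/ma-def2-SVP (with p functions on hydrogen) in a conductor-like polarizable continuum model of acetonitrile lies 12.7 kcal/mol over the calculated value. The energy of the step as a whole comes next: the blind forecast of -15.0 kcal/mol for the reaction energy in electronic energy between the separate, relaxed molecules of the two sides at ωB97M-V/def2-TZVP//B3LYP-D3(BJ)/ma-def2-SVP (with p functions on hydrogen) in a conductor-like polarizable continuum model of acetonitrile lies 29.0 kcal/mol over the calculated value.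

That was one kind of energy. I go on through the kinds. On zero-point energy, going from electronic energy to electronic energy with zero-point energy at B3LYP-D3(BJ)/ma-def2-SVP (with p functions on hydrogen) in a conductor-like polarizable continuum model of acetonitrile moves the barrier, counted from the separated molecules, by 0.2 kcal/mol, which counts as about the same. The enthalpy of activation is the difference in enthalpy between the saddle point and the starting molecules, thermal energy included. Here going from electronic energy to enthalpy at B3LYP-D3(BJ)/ma-def2-SVP (with p functions on hydrogen) in a conductor-like polarizable continuum model of acetonitrile moves the barrier, counted from the separated molecules, by 0.0 kcal/mol, which counts as about the same. Free energy is the next kind, and going from electronic energy to free energy (harmonic, 1 atm) at B3LYP-D3(BJ)/ma-def2-SVP (with p functions on hydrogen) in a conductor-like polarizable continuum model of acetonitrile raises the barrier, counted from the separated molecules, by 9.1 kcal/mol. With the low modes treated otherwise, I get an 18.9 kcal/mol barrier in free energy (low modes after Grimme, 1 atm) above the separated molecules at ωB97M-V/def2-TZVP//B3LYP-D3(BJ)/ma-def2-SVP (with p functions on hydrogen) in a conductor-like polarizable continuum model of acetonitrile. Changing the standard state leaves a 16.5 kcal/mol barrier in free energy (harmonic, 1 M) above the separated molecules at ωB97M-V/def2-TZVP//B3LYP-D3(BJ)/ma-def2-SVP (with p functions on hydrogen) in a conductor-like polarizable continuum model of acetonitrile.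

Same geometries, other levels: keeping the structures of the saddle point and of the minima on both sides as B3LYP-D3(BJ)/ma-def2-SVP (with p functions on hydrogen) gave them, the barrier in electronic energy above the separated molecules in a conductor-like polarizable continuum model of acetonitrile is 7.3 kcal/mol at B3LYP-D3(BJ)/ma-def2-SVP (with p functions on hydrogen), 8.6 kcal/mol at PBE0-D3(BJ)/def2-TZVP, 10.8 kcal/mol at ωB97X-D/def2-TZVP and 9.3 kcal/mol at ωB97M-V/def2-TZVP.

Finally the medium. Going from the gas phase to a conductor-like polarizable continuum model of dichloromethane at B3LYP-D3(BJ)/ma-def2-SVP (with p functions on hydrogen), both on the geometries optimised in a conductor-like polarizable continuum model of acetonitrile, in electronic energy, raises the barrier, counted from the separated molecules, by 22.0 kcal/mol. Going from the gas phase to a conductor-like polarizable continuum model of acetonitrile at B3LYP-D3(BJ)/ma-def2-SVP (with p functions on hydrogen), both on the geometries optimised in a conductor-like polarizable continuum model of acetonitrile, in electronic energy, raises the barrier, counted from the separated molecules, by 24.1 kcal/mol. Going from the gas phase to a conductor-like polarizable continuum model of water at B3LYP-D3(BJ)/ma-def2-SVP (with p functions on hydrogen), both on the geometries optimised in a conductor-like polarizable continuum model of acetonitrile, in electronic energy, raises the barrier, counted from the separated molecules, by 24.5 kcal/mol.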